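What was the forecaster's first thought on seeing these two structures? The forecaster thought of an insertion: a carbon that carries a lone pair pushes itself into a carbon-hydrogen bond of its partner. Let us name the players before we follow that thought: partner A is `[H]/[C-:9]=[N+:6](\N)C=O`, which bears N6 and C9, and partner B is `[CH4:4]`, which bears H4 and C4. Read the drawing with me. In partner A, C9 bears one hydrogen and a formal negative charge, and N6 next to it bears a formal positive charge, an amino group and a formyl group. Partner B has nothing but four equal bonds to hydrogen, and one of them, C4-H4, breaks. C9-H4 forms and C9-C4 forms. H4 and the methyl group both end up on C9 in `CCN(N)C=O`.

How did the reasoning go from there? The forecaster reasoned that N6 feeds electron density into an empty orbital on C9, and that this would steady partner A and blunt its appetite for the hydrogen. It thought that the formyl group would draw part of that density away from N6, and that the amino group could not make up for the loss. The forecaster judged partner B to be the hardest target of its kind, because no neighbouring group could steady a positive charge growing on C4. From these thoughts the barrier was expected to be far from nothing when counted from the weakly bound pair.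

And the geometry? The forecaster argued that a steadied partner A should need a good deal of hydrogen transfer before bonding pays. C4-H4 was therefore expected to be clearly stretched, and C9-H4 was expected to be already fairly close to a bond. With the hydrogen pictured about midway between the two carbons and the carbon-carbon link unfinished, the transition state should be central.

Now to the calculation, and we begin with the shape of the saddle point. Three of the named atoms, C9, H4 and C4, form a ring there, while N6 stands outside it. How long is the new bond to hydrogen? The optimised structure has C9-H4 measuring 1.23 Å at the transition state, and at the far end you find C9-H4 measuring 1.10 Å at the product end of the path. The blind forecast of 1.28 Å for C9-H4 at the transition state came out 0.05 Å too long, which counts as a hit. What about the bond that is given up? It starts with C4-H4 measuring 1.10 Å at the reactant end of the path, and the saddle point shows C4-H4 measuring 1.35 Å at the transition state. On this second distance: the forecast of 1.40 Å for C4-H4 came out 0.05 Å too long, which counts as a hit. The third side of the ring is C9-C4 measuring 2.19 Å. The motion across the top belongs to a single imaginary frequency of 1096i cm-1, and within it C4-H4 makes up 74% of the stretching of the three forming and breaking bonds in the imaginary mode.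

How far have the bonds come? One word on bookkeeping: the charges are IAO charges and the bond orders are of Wiberg's kind, in the IAO basis, at B3LYP-D3(BJ)/def2-SVP. In these terms C9-H4 has covered 61% of the way to its product bond order at the transition state, C9-C4 has covered 53% of the way to its product bond order, and C4-H4 has covered 63% of the way to its product bond order. Over the three of them, the three forming and breaking bonds have made 59% of their change in bond order on average. As for where the saddle point lies on the path, the blind forecast that the transition state would be central holds: the saddle point is central. Does charge move between the two molecules? In the calculation, partner A has taken up 0.17 e of charge at the transition state.

Now we need energies. Here is the convention: unless something else is named, an energy here is an electronic energy at ωB97M-V/def2-TZVP on geometries from B3LYP-D3(BJ)/def2-SVP in the gas phase, and a barrier is counted from the complex of the two partners. What does it cost to bend each molecule into shape? In the split of the calculation, the 7.7 kcal/mol of electronic energy to distort partner A, the 19.2 kcal/mol of electronic energy to distort partner B and the electronic interaction energy of -10.5 kcal/mol between them add up to the barrier of 16.4 kcal/mol in electronic energy above the separated molecules at B3LYP-D3(BJ)/def2-SVP in the gas phase. The far end of the path brings a reaction energy in electronic energy between the minima at the two ends of the path at ωB97M-V/def2-TZVP//B3LYP-D3(BJ)/def2-SVP in the gas phase that comes to -60.7 kcal/mol. And how high is the climb itself? The computed path has a 24.1 kcal/mol barrier in electronic energy above the complex of the two partners at ωB97M-V/def2-TZVP//B3LYP-D3(BJ)/def2-SVP in the gas phase. The blind forecast of 25.0 kcal/mol for the barrier in electronic energy above the complex of the two partners at ωB97M-V/def2-TZVP//B3LYP-D3(BJ)/def2-SVP in the gas phase came out 0.9 kcal/mol too high, which counts as a hit.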